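The ring of reacting atoms at the saddle point of `N#C[C:8]([CH:6]=[CH2:9])=[CH2:3].C[C:7](C1CC1)=[S:1]>>C[C@:7]1(C2CC2)[CH2:9][CH:6]=[C:8](C#N)[CH2:3][S:1]1` has six members: C9, C6, C8, C3, S1 and C7. The step drawn here, read from left to right, is a hetero-Diels-Alder reaction of a diene with a thiocarbonyl compound.

What do the drawn structures say about that ring? C9 and C3 are the two ends of the diene, and C7 and S1 are the two atoms of the thiocarbonyl group. Two bonds form, C9-C7 and C3-S1. C9-C6 drops to a single bond, C8-C3 drops to a single bond, C7-S1 drops to a single bond, and C6-C8 rises to a double bond. C8 carries the cyano group, while C7 carries a methyl and a cyclopropyl group. The transition state is endo, with cyclopropyl as the reference group.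

Where were these structures found? The saddle point and the minima on both sides were optimised at B3LYP-D3(BJ)/def2-SVP in the gas phase, and every remaining level here is a single point on those geometries. Two questions stay open. How high is the barrier at each level, and what is the reaction energy there? How far does each number stand from the one at the geometry's own level?

The geometry's own level comes first. Unless something else is named, an energy here is an electronic energy at B3LYP-D3(BJ)/def2-SVP in the gas phase and a barrier is counted from the separated molecules. The calculation gives a 7.9 kcal/mol barrier in electronic energy above the separated molecules at B3LYP-D3(BJ)/def2-SVP in the gas phase. For the whole step it finds a reaction energy of -34.5 kcal/mol in electronic energy between the separate, relaxed molecules of the two sides at B3LYP-D3(BJ)/def2-SVP in the gas phase.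

What does B3LYP-D3(BJ)/6-31G(d) give on these geometries? On those geometries the calculation yields an 8.4 kcal/mol barrier in electronic energy above the separated molecules at B3LYP-D3(BJ)/6-31G(d)//B3LYP-D3(BJ)/def2-SVP in the gas phase. Beside it stands a reaction energy of -33.8 kcal/mol in electronic energy between the separate, relaxed molecules of the two sides at B3LYP-D3(BJ)/6-31G(d)//B3LYP-D3(BJ)/def2-SVP in the gas phase. In electronic energy in the gas phase, the change from B3LYP-D3(BJ)/def2-SVP to B3LYP-D3(BJ)/6-31G(d)//B3LYP-D3(BJ)/def2-SVP moves the barrier, counted from the separated molecules, by 0.5 kcal/mol: the two values count as about the same.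

And B3LYP/6-31G(d)? Here the computed step has a 19.6 kcal/mol barrier in electronic energy above the separated molecules at B3LYP/6-31G(d)//B3LYP-D3(BJ)/def2-SVP in the gas phase. The two sides of the reaction are separated by a reaction energy of -23.9 kcal/mol in electronic energy between the separate, relaxed molecules of the two sides at B3LYP/6-31G(d)//B3LYP-D3(BJ)/def2-SVP in the gas phase. In electronic energy in the gas phase, the change from B3LYP-D3(BJ)/def2-SVP to B3LYP/6-31G(d)//B3LYP-D3(BJ)/def2-SVP raises the barrier, counted from the separated molecules, by 11.7 kcal/mol.

How high is the saddle point with M06-2X/def2-TZVP? On the same geometries the result is a 13.6 kcal/mol barrier in electronic energy above the separated molecules at M06-2X/def2-TZVP//B3LYP-D3(BJ)/def2-SVP in the gas phase. Beside it stands a reaction energy of -35.4 kcal/mol in electronic energy between the separate, relaxed molecules of the two sides at M06-2X/def2-TZVP//B3LYP-D3(BJ)/def2-SVP in the gas phase. In electronic energy in the gas phase, the change from B3LYP-D3(BJ)/def2-SVP to M06-2X/def2-TZVP//B3LYP-D3(BJ)/def2-SVP raises the barrier, counted from the separated molecules, by 5.7 kcal/mol.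

What of ωB97M-V/def2-TZVP? This calculation arrives at a 14.5 kcal/mol barrier in electronic energy above the separated molecules at ωB97M-V/def2-TZVP//B3LYP-D3(BJ)/def2-SVP in the gas phase. For the whole step it has a reaction energy of -37.2 kcal/mol in electronic energy between the separate, relaxed molecules of the two sides at ωB97M-V/def2-TZVP//B3LYP-D3(BJ)/def2-SVP in the gas phase. In electronic energy in the gas phase, the change from B3LYP-D3(BJ)/def2-SVP to ωB97M-V/def2-TZVP//B3LYP-D3(BJ)/def2-SVP raises the barrier, counted from the separated molecules, by 6.6 kcal/mol.

One level remains, ωB97X-D/def2-SVP. On those same geometries the result is a 12.9 kcal/mol barrier in electronic energy above the separated molecules at ωB97X-D/def2-SVP//B3LYP-D3(BJ)/def2-SVP in the gas phase. The two sides of the reaction are separated by a reaction energy of -40.5 kcal/mol in electronic energy between the separate, relaxed molecules of the two sides at ωB97X-D/def2-SVP//B3LYP-D3(BJ)/def2-SVP in the gas phase. In electronic energy in the gas phase, the change from B3LYP-D3(BJ)/def2-SVP to ωB97X-D/def2-SVP//B3LYP-D3(BJ)/def2-SVP raises the barrier, counted from the separated molecules, by 5.0 kcal/mol.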